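Three bonds are at issue in `CC(C)(C1OCCO1)[C:8]#[CH:2].C[S:3][OH:9]>>CC(C)(C1OCCO1)/[CH:8]=[CH:2]/[S@:3](C)=[O:9]`: C8-H9 and C2-S3 are new on the product side, and O9-H9 is gone. The step drawn here, read from left to right, is a syn addition of a sulfenic acid to an alkyne over five centres, giving the vinyl sulfoxide. The left side holds two molecules. One is the terminal alkyne `[CH:2]#[C:8]C(C)(C)C1OCCO1`, in which C2 carries a hydrogen and C8 is bonded to a carbon bearing two methyl groups and a five-membered dioxolane ring; the ring is attached through its carbon between the two ring oxygens. The other is methanesulfenic acid, `C[S:3][OH:9]`, in which S3 carries a methyl group and the hydroxyl oxygen O9, and O9 carries H9. The right side holds one molecule, the vinyl sulfoxide `C[S@:3](=[O:9])/[CH:2]=[CH:8]/C(C)(C)C1OCCO1`. H9 passes from O9 to C8. The triple bond between C8 and C2 is drawn as a double bond in the product. Across that double bond, S3 and the carbon bearing the two methyl groups are drawn trans, with H9 and S3 cis. O9, now without hydrogen, is drawn doubly bonded to S3. With its methyl group, O9 and C2 around it, S3 is a stereocentre as drawn. The comparison is of electronic energies in the gas phase; each reaction energy is taken between the separate, relaxed molecules of the two sides; both levels are run on one set of geometries, from B3LYP-D3(BJ)/def2-SVP. At M06-2X/def2-TZVP this step's reaction energy is -29.0 kcal/mol; at ωB97M-V/def2-TZVP it is -31.9 kcal/mol; that is a shift of -2.9 kcal/mol. In this class, with 339 steps counted, the shift has a median of -2.9 kcal/mol, eight of ten from -3.4 kcal/mol to -2.5 kcal/mol; among those counted, this step lies inside that span. With a further step of this class in hand, its reaction energy at M06-2X/def2-TZVP less 2.9 kcal/mol stands for the one at ωB97M-V/def2-TZVP, usually to within 0.5 kcal/mol, that span's farthest reach from its median; that margin is on the change of level alone. Worked on this step, -29.0 kcal/mol less 2.9 kcal/mol makes -31.9 kcal/mol: the value at ωB97M-V/def2-TZVP, to the tenth; taken over unchanged, the value at M06-2X/def2-TZVP would lie 2.9 kcal/mol from the one at ωB97M-V/def2-TZVP.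

How often such an estimate holds was counted on some computed cases of the class; for further cases it may hold less often.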